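`Clc1cccc([N:2]=[N+:9]=[N-:3])c1.C[C:8]#[CH:6]`

Which bonds have to be made, and which broken, among N2, N3, C6 and C8? You can read that off the reaction as drawn: `Clc1cccc([N:2]=[N+:9]=[N-:3])c1.C[C:8]#[CH:6]>>C[c:8]1[n:3][n:9][n:2](-c2cccc(Cl)c2)[cH:6]1`. As drawn, from left to right, this step is a 1,3-dipolar cycloaddition of an azide to an alkyne.

Take the two molecules in turn. On the left you have a benzene ring with a chlorine meta to an azide chain. That chain runs N2, N9, N3: N2 is bonded to the ring, N9 carries the formal plus charge and N3, at the end of the chain, the formal minus charge. Its partner is propyne, where a triple bond joins C6, the terminal carbon with its hydrogen, to C8, which bears the methyl group. What do you have to make? Two new bonds: N2-C6 forms and N3-C8 forms. And what has to break? As drawn, no bond breaks outright. Where does that leave you? With a five-membered triazole ring made up of N2, N9, N3, C8 and C6, and with the formal charges on N9 and N3 absent from the product as drawn.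

The barriers told here are electronic energies, all at B3LYP-D3(BJ)/def2-SVP; no structure was relaxed in a solvent model: each such model acts on the gas-phase geometries as they are; each barrier stands above the separated molecules. The barrier of this step is 15.0 kcal/mol in the gas phase, 17.0 kcal/mol in a conductor-like polarizable continuum model of acetonitrile, and the shift is +2.0 kcal/mol. Looking at all 486 counted steps of this class, the median of the shifts is +2.0 kcal/mol, and +1.0 kcal/mol to +3.1 kcal/mol is the span of eight in ten; this step is one of the counted; it lies within that span. Turning to a further step of this class, its barrier in the gas phase plus 2.0 kcal/mol stands for the one in the conductor-like model of acetonitrile, the margin being 1.1 kcal/mol (so far does the span reach from its median); what the margin covers is the shift's spread among the counted steps, not a model's error; the margin of this class is larger than half of its median shift (1.1 kcal/mol against 2.0 kcal/mol): in eight of ten counted steps the barrier shifts the same way, by +1.0 kcal/mol at one end and +3.1 kcal/mol at the other. Put to this step, the rule gives 15.0 kcal/mol plus 2.0 kcal/mol, or 17.0 kcal/mol: to the tenth the barrier computed in the conductor-like model of acetonitrile; had nothing been added, 2.0 kcal/mol would lie between the two.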